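What has to be known about the step `c1cc(ccc1)-c1nc(c([nH]1)-[c:1]1ccc(/C=N/O)[c:5]([cH:2]1)[O:8][C:7](C)([CH:4]=[CH2:6])C)-c1ccncc1>>c1(c([nH]c(-c2ccccc2)n1)[C:1]1=CC=C(/C=N/O)[C:5](=[O:8])[C@H:2]1[CH2:6][CH:4]=[C:7](C)C)-c1ccncc1`? The forecaster reasoned that the ring should lose its benzene character in the product, and that this cost should weigh on the barrier. The reaction is the Claisen rearrangement of an allyl aryl ether.

How much should the substituents alter that cost? The forecaster argued that the tertiary carbon-oxygen bond at C7 should be weaker. It reasoned that the two methyl groups should stabilise positive character on the allyl part, so the barrier should come down. The forecaster judged that the oxime-bearing group should draw electrons away and make the aryloxy part a better leaving fragment, which should help slightly. The forecaster concluded with one figure for the barrier.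

And the saddle point? The forecaster pictured a dissociative structure with allyl and aryloxy character around the tertiary centre. It reasoned that C7-O8 should be strongly stretched. It argued that C6-C2 should be long because bond breaking should run ahead of bond formation.

What do the drawn structures fix? In the reactant O8 joins the ring carbon C5 to C7, and C7 carries two methyl groups and the vinyl group C4-C6. C2 is the ring carbon next to C5 and bears a hydrogen, while its other ring neighbour C1 carries the imidazole ring. In the product C6 is bonded to C2, O8 is a carbonyl oxygen on C5, and C4 and C7 are doubly bonded. So C6-C2 forms and C7-O8 breaks. C5-C2, C2-C1 and C6-C4 each drop to a single bond, while O8-C5 and C4-C7 each rise to a double bond.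

What can test the forecast? Numbers can, once their basis is plain. The source of both geometries and energies is OrbMol v2, a neural network potential. For what follows, gas-phase electronic energy is meant, counted from the minimum on the reactant side.

How high is the climb? The calculation yields a barrier that comes to 35.1 kcal/mol. The blind forecast of 30.0 kcal/mol for the barrier lay 5.1 kcal/mol too low. What separates the two sides in energy? The step comes with a reaction energy that comes to 9.9 kcal/mol between the minima at either end. The path began from one starting conformer.

The geometry needs a measure of bonding too. Wiberg bond orders were computed with GFN2-xTB. What do the two drawn bond changes look like at the saddle point? The computed structure has C6-C2 with a bond order of 0.33 at the saddle point and C7-O8 with a bond order of 0.24. The ring bonds around C2 come next, with C5-C2 with a bond order of 1.19 and C2-C1 with a bond order of 1.24. The remaining bonds of the array appear as O8-C5 with a bond order of 1.47, C4-C7 with a bond order of 1.41 and C6-C4 with a bond order of 1.49.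

Which distances answer the two remaining questions? The reactant has C7-O8 of length 1.45 Å at the reactant end. The saddle point shows a C7-O8 separation of 2.17 Å in the transition state. The forecast of 2.35 Å for C7-O8 turned out 0.18 Å too long. For the new bond, the product has a C6-C2 separation of 1.57 Å at the end of the path. The saddle point has C6-C2 measuring 2.19 Å in the transition state. The guess of 2.50 Å for C6-C2 proved 0.31 Å too long. The potential aims to copy ωB97M-V in def2-TZVPD. A shift fitted to DFT on steps of this kind lowered the energy of the saddle point by three tenths of a kcal/mol.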